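`C[N:6]([C:4](=O)[OH:1])[C:8](N)=O`

You start at N6 of `C[N:6]([C:4](=O)[OH:1])[C:8](N)=O`: which groups sit on it? Three: a methyl group, the carbonyl carbon C4, which also bears the hydroxyl oxygen O1, and the carbonyl carbon C8, which also bears an amino group. N6 is the one atom bonded to both carbonyl carbons, an acid group on one side and an amide group on the other. The step as drawn is `C[N:6]([C:4](=O)[OH:1])[C:8](N)=O>>C[N:6]=[C:4]=O.N[C:8](=O)[OH:1]`. A carbon-oxygen bond forms, a carbon-nitrogen bond breaks, a carbon-oxygen bond breaks and a carbon-nitrogen single bond becomes a double bond: this step and the other members of its class, steps that start from one molecule, taken from two public data sets and computed anew, share this pattern of bonds. Of a structure only the changing bonds, and which of them have an atom in common, decide on membership; 10 non-hydrogen atoms is the largest member's size. How does that look on this molecule? Four bonds change, and you can follow them from O1. In the reactant, O1 and C8 stand three bonds apart, along the path through C4 and N6. C4-O1 breaks and C8-O1 forms: the hydroxyl oxygen has changed carbons. N6-C8 breaks as well, and N6-C4 rises to a double bond. At the saddle point the reacting atoms O1, C4, N6 and C8 form a ring of four atoms. What is new in the products? One molecule has become two. In `C[N:6]=[C:4]=O`, methyl isocyanate, C4 bears double bonds to N6 and to its oxygen, and the methyl group is the one other neighbour of N6. In `N[C:8](=O)[OH:1]`, carbamic acid, C8 now bears the hydroxyl oxygen O1 beside its amino group and its carbonyl oxygen. Measured from the minimum at the reactant end of the path, the two barriers share one level, B3LYP-D3(BJ)/def2-SVP, which also gave geometries and harmonic frequencies; the gas counts as ideal, 1 atm, 298.15 K; in this class one molecule passes through the saddle point. To reach a free energy of activation the electronic barrier is corrected for zero-point energy, for thermal enthalpy and, through minus the temperature times its change, for entropy. This step has an electronic barrier of 65.2 kcal/mol; in free energy it stands at 61.8 kcal/mol: a correction of -3.4 kcal/mol. By itself the entropy term is -0.6 kcal/mol: on one molecule's way to the saddle point, translation and nearly all rotation stay as they were. Among 134 steps of this class the correction runs from -4.4 kcal/mol to -1.5 kcal/mol in four cases of five, with -2.9 kcal/mol as its median; the step told here lies inside that range. A margin of 1.5 kcal/mol around the electronic barrier less 2.9 kcal/mol took in at least four in five of these steps: keep it for a further step. Here: 62.3 kcal/mol with the median correction, 61.8 kcal/mol by the calculation: 0.5 kcal/mol apart, inside the margin.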